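Notes to self on `[H]/N=[C:2](/N)[O:5][C:6](O)=[C:4]=C>>[H]/N=[C:2](/N)[C:4](=C)[C:6](O)=[O:5]`. The forecaster's first thought was that the amidine carbon would shift from oxygen onto carbon over a three-atom bridge, so that it expected a four-membered ring at the transition state. The forecaster reasoned that a plain shift of this kind should be orbitally disfavoured, but that the migrating carbon could bring its own pi system into play. It reasoned that the step would be better pictured as an intramolecular addition of a carbanion-like carbon onto an electrophilic amidine carbon, with the oxygen expected to depart as the carbonyl oxygen of the new acid. The forecaster judged that such a short four-centre array should cost more than a rearrangement over a wider ring would, and that it should cost less than a homolytic cleavage would. On position, the forecaster argued that an energy-releasing step should push the transition state toward the reactant side, but it thought that the small ring would force both partial bonds to be developed at once. The forecaster concluded that the transition state would be central. For the lengths, the forecaster pictured a stretched breaking bond, and it expected the forming bond to be somewhat the longer of the two.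

What I can read off the drawings myself. The reactant is `[H]/N=[C:2](/N)[O:5][C:6](O)=[C:4]=C` and the product is `[H]/N=[C:2](/N)[C:4](=C)[C:6](O)=[O:5]`. C2 carries the imine nitrogen and the amino group on both sides. In the reactant C2 is bonded to O5, O5 to C6, and C6 to C4 by a double bond; C6 also carries the hydroxyl group. Between the two pictures C2-O5 breaks and C2-C4 forms. C6-C4 drops to a single bond, and C6-O5 rises to a double bond. The four reacting atoms C2, O5, C6 and C4 make up the ring at the saddle point.

Geometry comes next. The calculation gives C2-O5 at 1.92 Å and C2-C4 at 2.38 Å at the transition state.

For the electronic side a convention is needed: charges are IAO charges and bond orders are Wiberg bond orders in the IAO basis, at B3LYP-D3(BJ)/def2-SVP on the data set's geometries. The calculation gives a C2-O5 bond order of 0.36 at the transition state and a C2-C4 bond order of 0.20. The two bonds inside the bridge come out with a C6-C4 bond order of 1.33 and a C6-O5 bond order of 1.35. On how far each of the two main bonds has come: C2-O5 has made 62% of its change in bond order, and C2-C4 has made 19% of its change in bond order. Side by side in that one picture, C2-O5 is further along than C2-C4 at the transition state. As a single figure, on average the two forming and breaking bonds stand at 41% of their change in bond order at the transition state. For the charges the calculation gives a charge of 0.40 e on C2, a charge of -0.29 e on C4 and a charge of -0.48 e on O5.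

Now the energies, with the convention noted once: unless something else is named, an energy here is an electronic energy at B3LYP-D3/TZVP in the gas phase, and a barrier is counted from the reactant as the data set optimised it on its own. The saddle point and the energies, at B3LYP-D3/TZVP, come from the RGD1 data set, which assigned the saddle point to this reaction with a trained classifier and reports no path followed from it at a DFT level; ours, on the data set's geometries, are the bond orders and charges, at B3LYP-D3(BJ)/def2-SVP. The data set lists this step in the opposite direction: the side told here as the reactant is the one that it lists as the product, and the barrier told here is counted from the data set's own energies of the saddle point and of that side. The calculation gives a barrier in electronic energy at B3LYP-D3/TZVP in the gas phase (above the reactant as the data set optimised it on its own) that comes to 42.2 kcal/mol. Between the two sides it gives a -42.9 kcal/mol reaction energy in electronic energy at B3LYP-D3/TZVP in the gas phase (between the molecules of the two sides, each as the data set optimised it on its own). For the way back it gives an 85.0 kcal/mol reverse barrier in electronic energy at B3LYP-D3/TZVP in the gas phase (above the product as the data set optimised it on its own).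

Item by item, for my own calibration. On the barrier: the blind forecast of 35.0 kcal/mol for the barrier in electronic energy at B3LYP-D3/TZVP in the gas phase (above the reactant as the data set optimised it on its own) lies 7.2 kcal/mol under the calculated value. On the position of the transition state: the blind forecast that the transition state would be central holds: the transition state is central. On the breaking bond: the blind forecast of 1.85 Å for C2-O5 at the transition state is 0.07 Å shorter than the calculated value and counts as a hit. On the forming bond: the forecast of 2.05 Å for C2-C4 is 0.33 Å shorter than the calculated value.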